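How high is the barrier of this step, and is there one number for it or several?

Look first at what sits on the reacting atoms in `C/[N:7]=[CH:3]/[O:6][C:2](=O)c1c(F)c(F)c(F)c(F)c1F>>C[N:7]([CH:3]=[O:6])[C:2](=O)c1c(F)c(F)c(F)c(F)c1F`. On the left, N7 carries a methyl group and a double bond to C3, and C3 carries one hydrogen and O6. O6 is bonded to C2, a carbonyl carbon bearing a pentafluorophenyl ring. On the right, N7 holds the methyl group, C3 and C2, and C3 with O6 is a formyl group. N7-C2 forms and O6-C2 breaks; C3-O6 rises to a double bond and C3-N7 drops to a single bond. As drawn, from left to right, this step is a Mumm rearrangement.

The forecaster pictured N7, C3, O6 and C2 all involved in the transition state. It reasoned that N7 would reach C2 at a poor angle while the bond to O6 stretched. The forecaster argued that the fluorinated ring should make C2 easier to attack and, mistakenly, that it should make O6 a better leaving group, though the ring sits on C2 and not on the group that leaves. The methyl group should make N7 slightly more nucleophilic. The forecaster judged that these effects would ease the climb, but that the poor geometry would work against them. The product was expected to be the more stable isomer, since the nitrogen lone pair would conjugate with two carbonyls. The new carbon-oxygen double bond should also be stronger than the carbon-nitrogen double bond it replaces. The forecaster reasoned that the two acyl groups would compete for that lone pair, which would temper the energy released.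

A number needs a convention first. The level is ωB97M-V/def2-TZVP//B3LYP-D3(BJ)/def2-SVP in the gas phase and the energies are given in electronic energy, unless something else is named; a barrier is counted from the reactant at its lowest located minimum. The calculation gives a barrier of 22.2 kcal/mol in electronic energy above the reactant at its lowest located minimum at ωB97M-V/def2-TZVP//B3LYP-D3(BJ)/def2-SVP in the gas phase. The blind forecast of 28.0 kcal/mol for the barrier in electronic energy above the reactant at its lowest located minimum at ωB97M-V/def2-TZVP//B3LYP-D3(BJ)/def2-SVP in the gas phase came out 5.8 kcal/mol too high.

Now for the other numbers that one saddle point can carry. On the geometries optimised at B3LYP-D3(BJ)/def2-SVP, the saddle point's and those of the minima on both sides, the barrier in electronic energy above the reactant at its lowest located minimum in the gas phase comes to 21.0 kcal/mol at B3LYP-D3(BJ)/def2-SVP, 24.7 kcal/mol at M06-2X/def2-TZVP, 20.0 kcal/mol at PBE0-D3(BJ)/def2-SVP, 22.3 kcal/mol at ωB97X-D/def2-TZVP and 22.2 kcal/mol at ωB97M-V/def2-TZVP. Each can also be stated as a shift from the geometry's own level. Going from B3LYP-D3(BJ)/def2-SVP to M06-2X/def2-TZVP//B3LYP-D3(BJ)/def2-SVP, in electronic energy in the gas phase, raises the barrier, counted from the reactant at its lowest located minimum, by 3.7 kcal/mol. In the same way, going from B3LYP-D3(BJ)/def2-SVP to ωB97X-D/def2-TZVP//B3LYP-D3(BJ)/def2-SVP, in electronic energy in the gas phase, raises the barrier, counted from the reactant at its lowest located minimum, by 1.3 kcal/mol.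

Last comes the surrounding medium. Going from the gas phase to a conductor-like polarizable continuum model of acetonitrile at B3LYP-D3(BJ)/def2-SVP, in electronic energy, lowers the barrier, counted from the reactant at its lowest located minimum, by 1.5 kcal/mol. With the second model, going from the gas phase to the SMD (solvation model based on density) continuum model of acetonitrile at B3LYP-D3(BJ)/def2-SVP, in electronic energy, lowers the barrier, counted from the reactant at its lowest located minimum, by 1.7 kcal/mol. For the other medium, going from the gas phase to a conductor-like polarizable continuum model of toluene at B3LYP-D3(BJ)/def2-SVP, in electronic energy, moves the barrier, counted from the reactant at its lowest located minimum, by 0.8 kcal/mol, which counts as about the same. With its second model, going from the gas phase to the SMD (solvation model based on density) continuum model of toluene at B3LYP-D3(BJ)/def2-SVP, in electronic energy, lowers the barrier, counted from the reactant at its lowest located minimum, by 1.3 kcal/mol.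

That leaves where the step leads. The step has a reaction energy of -18.5 kcal/mol in electronic energy between the minima at the two ends of the path at ωB97M-V/def2-TZVP//B3LYP-D3(BJ)/def2-SVP in the gas phase. It also has a reaction energy of -20.6 kcal/mol in electronic energy between the minima at the two ends of the path at B3LYP-D3(BJ)/def2-SVP in the gas phase. The two sides show a reaction energy of -20.5 kcal/mol in electronic energy between the separate, relaxed molecules of the two sides at ωB97M-V/def2-TZVP//B3LYP-D3(BJ)/def2-SVP in the gas phase. The blind forecast of -12.0 kcal/mol for the reaction energy in electronic energy between the separate, relaxed molecules of the two sides at ωB97M-V/def2-TZVP//B3LYP-D3(BJ)/def2-SVP in the gas phase came out 8.5 kcal/mol too high.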